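Let us start with what the forecaster had on the board. It saw the structures, the bonds that change, the level and the medium, and it saw no number from the calculation. We put up the same drawing, and for a moment we stand where it stood: `N#C[C:1]([CH:6]=[CH2:9])=[CH2:8].O=[N+]([O-])[C:5]#[C:4]C(F)(F)F>>N#C[C:1]1=[CH:6][CH2:9][C:4](C(F)(F)F)=[C:5]([N+](=O)[O-])[CH2:8]1`.

As drawn, from left to right, this step is a Diels-Alder reaction with an alkyne as the dienophile.

Partner A is `[CH2:9]=[CH:6][C:1](=[CH2:8])C#N`, which bears C1, C6, C8 and C9, and partner B is `O=[N+]([O-])[C:5]#[C:4]C(F)(F)F`, which bears C4 and C5.

Let us read the drawing slowly. Partner A carries a cyano group on C1, C1 also bears the methylene end C8, and C6 bears the methylene end C9. Partner B carries a nitro group on C5 and a trifluoromethyl group on C4. C9-C4 forms and C8-C5 forms, and these two new bonds close a six-membered ring. Inside that ring C6-C1 rises to a double bond, while C9-C6 and C1-C8 each drop to a single bond. C4-C5 goes from a triple bond to a double bond.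

Now we follow the forecaster's thinking. The forecaster reasoned that the nitro group on C5 pulled density out of the triple bond. It reasoned that this made C4 the electrophilic end. The forecaster judged that the cyano group on C1 left partner A only a mild donor. It thought the pairing less than ideal. It expected a barrier above that of a well-matched pair. It also expected the alkyne to react readily. The forecaster inferred that so polarised a partner should give an unequal transition state. It expected C9-C4 to be well formed because C4 was the electrophilic end. It expected C8-C5 to stay long because C5 would carry the developing negative charge. The forecaster concluded that the transition state would be central.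

Let us turn to the calculation and stay with the geometry for a while. The path runs in one stage. We begin with the bond that goes to the carbon bearing the trifluoromethyl group. The optimised saddle point has C9-C4 measuring 2.44 Å at the transition state. The forecast of 2.15 Å for C9-C4 came out 0.29 Å too short. Across the ring we come to the bond at the nitro-bearing carbon, and the same structure has C8-C5 measuring 2.36 Å. The forecast of 2.55 Å for C8-C5 came out 0.19 Å too long. Setting the two side by side on the board, C8-C5 at the transition state, 2.36 Å, is shorter than C9-C4, 2.44 Å. For scale, the finished ring has C9-C4 measuring 1.51 Å at the product end of the path and C8-C5 measuring 1.50 Å.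

Distances alone leave us wanting a second measure. Bond orders are Wiberg bond orders in the IAO basis and charges are IAO charges, at B3LYP-D3(BJ)/def2-SVP. At the saddle point we find C9-C4 with a bond order of 0.20 at the transition state and C8-C5 with a bond order of 0.22. The bonds of partner A show C6-C1 with a bond order of 1.20, C9-C6 with a bond order of 1.66 and C1-C8 with a bond order of 1.57. Partner B has C4-C5 with a bond order of 2.47. Now we scale the two new bonds against their whole journey. C9-C4 stands at 20% of its change in bond order, and C8-C5 stands at 21% of its change in bond order. On average the two forming bonds stand at 20% of their change in bond order. C8-C5 and C9-C4 are about equally far along at the transition state. The blind forecast that the transition state would be central does not hold: the saddle point is early.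

That leaves the energies, and we need our convention on the board. Unless something else is named, an energy here is an electronic energy at ωB97M-V/def2-TZVP on geometries from B3LYP-D3(BJ)/def2-SVP in the gas phase and a barrier is counted from the separated molecules. We take the saddle-point structure apart into its two pieces. The 10.3 kcal/mol of electronic energy to distort partner A, the 10.3 kcal/mol of electronic energy to distort partner B and the electronic interaction energy of -14.7 kcal/mol between them add up to the barrier of 5.9 kcal/mol in electronic energy above the separated molecules at B3LYP-D3(BJ)/def2-SVP in the gas phase. For the whole step, the calculation has a -85.0 kcal/mol reaction energy in electronic energy between the separate, relaxed molecules of the two sides at ωB97M-V/def2-TZVP//B3LYP-D3(BJ)/def2-SVP in the gas phase.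

What of a surrounding medium? Going from the gas phase to the SMD (solvation model based on density) continuum model of acetonitrile at B3LYP-D3(BJ)/def2-SVP, in electronic energy, lowers the barrier, counted from the separated molecules, by 2.5 kcal/mol. Then the other medium on our list. Going from the gas phase to the SMD (solvation model based on density) continuum model of toluene at B3LYP-D3(BJ)/def2-SVP, in electronic energy, moves the barrier, counted from the separated molecules, by 0.8 kcal/mol: the two values count as about the same.

Now for the height of the barrier across the methods. On the geometries optimised at B3LYP-D3(BJ)/def2-SVP, the saddle point's and those of the minima on both sides, the barrier in electronic energy above the separated molecules in the gas phase comes to 5.9 kcal/mol at B3LYP-D3(BJ)/def2-SVP, 11.4 kcal/mol at M06-2X/def2-TZVP, 10.8 kcal/mol at ωB97X-D/6-311+G(d,p), 10.0 kcal/mol at ωB97X-D/def2-SVP and 11.4 kcal/mol at ωB97M-V/def2-TZVP. The blind forecast of 22.0 kcal/mol for the barrier in electronic energy above the separated molecules at ωB97M-V/def2-TZVP//B3LYP-D3(BJ)/def2-SVP in the gas phase came out 10.6 kcal/mol too high.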